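`c1ccc([C:2]#[N+:7][S-:6])cc1.COC(=O)[CH:3]=[CH2:5]`

How far along its path does the saddle point of the step below lie, and where does that put the step among those of its class?

A phenyl group sits on C2 and a methyl ester group on C3 in the step `c1ccc([C:2]#[N+:7][S-:6])cc1.COC(=O)[CH:3]=[CH2:5]>>COC(=O)[C@H:3]1[S:6][N:7]=[C:2](c2ccccc2)[CH2:5]1`. C2 is the carbon end of the chain of three atoms C2, N7 and S6 in `[S-:6][N+:7]#[C:2]c1ccccc1`; its phenyl group is bonded to it directly through a ring carbon, and it carries no hydrogen. N7, next to C2, has no group beyond its two neighbours C2 and S6. S6 is the terminal atom, bonded to N7 alone. As drawn, N7 bears a formal positive charge and S6 a formal negative charge. In the alkene `[CH2:5]=[CH:3]C(=O)OC`, methyl acrylate, C3 carries one hydrogen and the carbonyl carbon of the ester group, and C5 is a methylene end with two hydrogens and no further group.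

The step drawn here, read from left to right, is a 1,3-dipolar cycloaddition of a nitrile sulfide to an alkene.

Two bonds form in this step. C2-C5 joins the carbon end of the nitrile sulfide to the methylene end of the alkene, and S6-C3 joins the sulfur end to the alkene carbon that bears the ester group. C5-C3, a double bond in the alkene, drops to a single bond. C2-N7, a triple bond as drawn in the reactant, stands as a double bond in the product. Neither of these two breaks: each keeps a bond between its two atoms. N7 and S6 stay bonded to each other, by a link drawn single on both sides, and their formal charges are gone in the product.

The product `COC(=O)[C@@H:3]1[CH2:5][C:2](c2ccccc2)=[N:7][S:6]1` holds a five-membered ring of three carbons, one nitrogen and one sulfur. Going round it from S6, one meets N7, C2, C5 and C3, and then S6 again. The phenyl group stays on C2, between N7 and C5. The ester group stays on C3, between S6 and C5, and C3 keeps its one hydrogen. C5 is now a ring methylene joining C2 to C3. In the transition state between the two ends, the ester carbonyl group is s-cis to the reacting double bond C5-C3.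

Energies are electronic, at B3LYP-D3(BJ)/def2-SVP in the gas phase, counted from the complex of the two partners; how far a bond has come means the share made of its change in Wiberg bond order between the path's two ends. The barrier comes to 11.7 kcal/mol, the reaction energy to -32.9 kcal/mol. At the saddle point C2-C5 measures 2.24 Å (bond order 0.28) and S6-C3 measures 2.79 Å (bond order 0.20). There the two forming bonds have come 25% of their way on the mean; in its class, 410 steps computed alike, the median is 27% and eight of ten lie between 22% and 32%: this step lies inside that span. Up to a reaction energy of -33.6 kcal/mol, their median, these steps make up the more downhill half, with saddle points at a median of 26%; the other half at 29%: in this class the bonds have come less far at the saddle points of the more downhill steps; this step is of the less downhill half. Its class beside two others computed alike, in the order of their median reaction energies; each gives that median and the median of how far the bonds have come at the saddle points: this step's own class, 410 steps: -33.6 kcal/mol, 27%; 195 steps of the kind a rearrangement of an isocyanide to a nitrile: -19.3 kcal/mol, 61%; 67 steps of the kind a [1,7]-sigmatropic hydrogen shift: -3.7 kcal/mol, 49%. Eight of ten or more of the steps of this step's class keep within 5 points of its median; allow for as much on a next step of the class; less far the more downhill that next step is. For steps of this kind the more reliable ωB97M-V/def2-TZVP puts the reaction energy about 10 kcal/mol lower than B3LYP-D3(BJ)/def2-SVP does, which would make it about -43 kcal/mol for this step. At ωB97M-V/def2-TZVP the median reaction energy for this step's class would be about -44 kcal/mol in place of -33.6 kcal/mol.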